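Which bonds have to be made and which broken? In `C[Si](C)(C)[C:9]([N:1](C)[CH2:7][CH:8]=[CH2:2])=[CH2:6]` the new bond is C6-C2, which forms between the two methylene ends, and N1-C7 breaks. Around them the drawn structures shift their double bonds. C9-N1 rises to a double bond. C7-C8 rises to a double bond. C6-C9 drops to a single bond. C8-C2 drops to a single bond. The result is `C[Si](C)(C)/[C:9](=[N:1]/C)[CH2:6][CH2:2][CH:8]=[CH2:7]`, with the trimethylsilyl group still on C9 and a methyl group still on N1.

What shape does the saddle point take? The reacting atoms form a ring of six atoms there, in a chair. The saddle point and the minima on both sides were optimised at B3LYP-D3(BJ)/def2-SVP in the gas phase. Every other level named below is a single point on those structures.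

A sceptic now asks what a barrier for this step is worth as a bare number. How does it differ when the level is changed while the structures are kept? Before any energy can be quoted, the convention has to be fixed: unless something else is named, an energy here is an electronic energy at B3LYP-D3(BJ)/def2-SVP in the gas phase, and a barrier is counted from the reactant at its lowest located minimum.

The shifts are taken from the geometry's own level outward, one level name after another. What does the Minnesota level do? In the calculation, going from B3LYP-D3(BJ)/def2-SVP to M06-2X/6-31G(d)//B3LYP-D3(BJ)/def2-SVP, in electronic energy in the gas phase, raises the barrier, counted from the reactant at its lowest located minimum, by 2.1 kcal/mol. And the range-separated level with the triple-zeta basis set? Here going from B3LYP-D3(BJ)/def2-SVP to ωB97X-D/6-311+G(d,p)//B3LYP-D3(BJ)/def2-SVP, in electronic energy in the gas phase, raises the barrier, counted from the reactant at its lowest located minimum, by 4.9 kcal/mol. What if that basis set is exchanged for the one used in the optimisation? Then going from B3LYP-D3(BJ)/def2-SVP to ωB97X-D/def2-SVP//B3LYP-D3(BJ)/def2-SVP, in electronic energy in the gas phase, raises the barrier, counted from the reactant at its lowest located minimum, by 6.9 kcal/mol.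

With the shifts known, how high is the barrier itself at each level? Keeping the structures of the saddle point and of the minima on both sides as B3LYP-D3(BJ)/def2-SVP gave them, the barrier in electronic energy above the reactant at its lowest located minimum in the gas phase is 36.8 kcal/mol at B3LYP-D3(BJ)/def2-SVP, 38.9 kcal/mol at M06-2X/6-31G(d), 41.7 kcal/mol at ωB97X-D/6-311+G(d,p) and 43.7 kcal/mol at ωB97X-D/def2-SVP.

What remains to be known is where the product lies against the reactant. The optimisation level yields a reaction energy of -4.2 kcal/mol in electronic energy between the separate, relaxed molecules of the two sides at B3LYP-D3(BJ)/def2-SVP in the gas phase. Next comes a reaction energy of -5.2 kcal/mol in electronic energy between the separate, relaxed molecules of the two sides at M06-2X/6-31G(d)//B3LYP-D3(BJ)/def2-SVP in the gas phase. The third level in the order has a reaction energy of -5.7 kcal/mol in electronic energy between the separate, relaxed molecules of the two sides at ωB97X-D/6-311+G(d,p)//B3LYP-D3(BJ)/def2-SVP in the gas phase. The series closes with a reaction energy of -4.7 kcal/mol in electronic energy between the separate, relaxed molecules of the two sides at ωB97X-D/def2-SVP//B3LYP-D3(BJ)/def2-SVP in the gas phase.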